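`CC(=O)[C:3]#[N+:2][O-:8].CC(C)/[CH:4]=[CH:1]/[N+](=O)[O-]`

I start with the ring in which the bonds change. At the saddle point the reacting atoms form a ring of five: C3, N2, O8, C1, C4. Three of them come from `CC(=O)[C:3]#[N+:2][O-:8]`, where an acetyl group stands on C3 and O8 carries the formal negative charge. Two come from `CC(C)/[CH:4]=[CH:1]/[N+](=O)[O-]`, where C4 bears the isopropyl group and C1 bears the nitro group.

Now the bonds. C3-C4 forms. O8-C1 forms. That makes two new bonds. C3-N2 is drawn triple in the reactant and double in the product. C4-C1 drops to a single bond. The result is `CC(=O)[C:3]1=[N:2][O:8][C@@H:1]([N+](=O)[O-])[C@@H:4]1C(C)C`. I commit to that: one step, two molecules in, one molecule out.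

The saddle point and the minima on both sides were optimised at B3LYP-D3(BJ)/def2-SVP. Every other level is a single point on those geometries. Before any energy I fix the convention: barriers are counted from the separated molecules; unless something else is named they are given in electronic energy, in the gas phase, at B3LYP-D3(BJ)/def2-SVP.

What is open? How high is the barrier at the geometry's own level? What does each of the other three levels do to it? I take the shifts and leave the absolute values for afterwards. I go through the levels by their names, one after another.

I begin with PBE0-D3(BJ)/def2-SVP: in electronic energy in the gas phase, the change from B3LYP-D3(BJ)/def2-SVP to PBE0-D3(BJ)/def2-SVP//B3LYP-D3(BJ)/def2-SVP moves the barrier, counted from the separated molecules, by 0.2 kcal/mol, which counts as about the same. Noted, and I move on.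

Next comes ωB97X-D/def2-SVP: in electronic energy in the gas phase, the change from B3LYP-D3(BJ)/def2-SVP to ωB97X-D/def2-SVP//B3LYP-D3(BJ)/def2-SVP raises the barrier, counted from the separated molecules, by 4.0 kcal/mol.

Then ωB97X-D/def2-TZVP: in electronic energy in the gas phase, the change from B3LYP-D3(BJ)/def2-SVP to ωB97X-D/def2-TZVP//B3LYP-D3(BJ)/def2-SVP raises the barrier, counted from the separated molecules, by 7.7 kcal/mol.

Now the barriers themselves, in the same order of levels. For this saddle point, on the geometries optimised at B3LYP-D3(BJ)/def2-SVP, the saddle point's and those of the minima on both sides, the barrier in electronic energy above the separated molecules in the gas phase comes to 4.3 kcal/mol at B3LYP-D3(BJ)/def2-SVP, 4.5 kcal/mol at PBE0-D3(BJ)/def2-SVP, 8.3 kcal/mol at ωB97X-D/def2-SVP and 11.9 kcal/mol at ωB97X-D/def2-TZVP.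

The reaction energies get their own turn. How does the product stand against the two separate reactants? At the geometry's own level the calculation finds a -46.5 kcal/mol reaction energy in electronic energy between the separate, relaxed molecules of the two sides at B3LYP-D3(BJ)/def2-SVP in the gas phase. The second entry is a -53.0 kcal/mol reaction energy in electronic energy between the separate, relaxed molecules of the two sides at PBE0-D3(BJ)/def2-SVP//B3LYP-D3(BJ)/def2-SVP in the gas phase. The third is a -53.6 kcal/mol reaction energy in electronic energy between the separate, relaxed molecules of the two sides at ωB97X-D/def2-SVP//B3LYP-D3(BJ)/def2-SVP in the gas phase. The fourth is a -48.5 kcal/mol reaction energy in electronic energy between the separate, relaxed molecules of the two sides at ωB97X-D/def2-TZVP//B3LYP-D3(BJ)/def2-SVP in the gas phase.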